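`CC(C)O[C:2]1=[C:4](C(F)(F)F)[N:1](C)[C:8](=[O:7])[C:5]1=O>>CC(C)O[C:2](/[C:4](C(F)(F)F)=[N:1]/C)=[C:5]=O.[C-:8]#[O+:7]`

`CC(=O)N(C)[C:2]1=[C:4](C(F)(F)F)[N:1](C)[C:8](=[O:7])[C:5]1=O>>CC(=O)N(C)[C:2](/[C:4](C(F)(F)F)=[N:1]/C)=[C:5]=O.[C-:8]#[O+:7]`

Each of the two reactions drawn here, read from left to right, is a loss of carbon monoxide from a pyrrole-2,3-dione to an imidoylketene.

The ring is the same in the isopropoxy member and the acetyl(methyl)amino member: five atoms, joined in the sequence N1, C8, C5, C2, C4 and closed by the C4-N1 bond. N1 carries a methyl group, C4 a trifluoromethyl group, C8 the carbonyl oxygen O7, and C5 another carbonyl oxygen; C2 and C4 share the ring's carbon-carbon double bond. In both reactions two bonds break, N1-C8 and C8-C5, and no bond forms as drawn. C8 departs with O7 as carbon monoxide, so the ring opens to a chain. C8-O7 rises to a triple bond. N1-C4 rises to a double bond, giving an imine with the methyl group on N1 and the trifluoromethyl group on C4. C2-C4 drops to a single bond. C5-C2 rises to a double bond, and C5 keeps its oxygen, giving the ketene unit of the larger product. The one group that is changed sits on C2: an isopropoxy group, bound through its oxygen, in the isopropoxy member, and an acetyl(methyl)amino group, bound through its nitrogen, in the acetyl(methyl)amino member. C2 is next to C5, an atom of a breaking bond, and neither breaking bond ends on C2 itself. The group stays on C2 in the imidoylketene.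

The geometries come from the gas phase for both media; a gap is called only where it is larger than 1.0 kcal/mol; the barriers are given in electronic energy, all of them at B3LYP-D3(BJ)/def2-SVP; a barrier means, for both members, the height above the reactant at its lowest located minimum.

For the isopropoxy member the barrier in the gas phase is 52.8 kcal/mol, for the acetyl(methyl)amino member it is 49.8 kcal/mol: the acetyl(methyl)amino member has the lower barrier, by 3.0 kcal/mol.

The isopropoxy member's barrier stands at 56.1 kcal/mol and the acetyl(methyl)amino member's at 53.2 kcal/mol in a conductor-like polarizable continuum model of acetonitrile: the two lie 2.9 kcal/mol apart, and the acetyl(methyl)amino member has the lower barrier.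

The isopropoxy member's barrier moves by +3.3 kcal/mol from the gas phase to the conductor-like model of acetonitrile, the acetyl(methyl)amino member's by +3.4 kcal/mol; the gap between the two, counted as the acetyl(methyl)amino member's barrier less the isopropoxy member's, changes from -3.0 kcal/mol to -2.9 kcal/mol, by 0.1 kcal/mol.

Across 202 counted pairs of 139 reactions in this class, 5.0 kcal/mol is the median size of a barrier's move and 0.7 kcal/mol that of a gap's; eight of ten gaps move by 1.6 kcal/mol or less; where the gap is called in the gas phase, in 139 pairs, the order holds in the conductor-like model of acetonitrile in 125, turns in none and is too close to call in 14; this pair is one of those counted.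

With a further pair of the class in view, what the gap is in the gas phase serves as the estimate in the conductor-like model of acetonitrile, and eight of ten stay within 1.6 kcal/mol of that; a single barrier is another matter: its median move, 5.0 kcal/mol, is at least twice the gap's, 0.7 kcal/mol; these numbers leave aside how near the continuum model comes to the truth.

Worked on this pair: a move of 0.1 kcal/mol, within the allowance of 1.6 kcal/mol; the acetyl(methyl)amino member has the lower barrier in the gas phase and in the conductor-like model of acetonitrile alike: the order holds.

How often such an estimate holds was counted on some computed cases of the class; for further cases it may hold less often.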